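`CC[C@H:9]1[C:5](=O)[C:4](OC)=[C:1]1OC`

Find C5-C9, C5-C4, C1-C9 and C4-C1 in this reaction, the bonds that have to be made and broken: `CC[C@H:9]1[C:5](=O)[C:4](OC)=[C:1]1OC>>CC/[CH:9]=[C:1](/OC)[C:4](OC)=[C:5]=O`. The step drawn here, read from left to right, is an electrocyclic ring opening of a cyclobutenone to a vinylketene. What do you have on the left? A four-membered ring of carbon atoms, C9, C5, C4 and C1, taken round in that order. C5 is the carbonyl carbon of the ring, with its oxygen drawn doubly bonded. C4 and C1 are joined by the ring's carbon-carbon double bond, and each of them carries a methoxy group. C9 stands between C1 and C5; it is a stereocentre, and it bears one hydrogen and an ethyl group. Which bond breaks? C5-C9 breaks, the single bond between the carbonyl carbon and the carbon with the ethyl group. The ring opens there. And the other three bonds? C4-C1 drops to a single bond, C5-C4 rises to a double bond, and C1-C9 rises to a double bond. Does a bond form between two atoms that were apart in the reactant? No: each of these three pairs is already joined on the left. Where does that leave you on the right? With an open chain and two new carbon-carbon double bonds. C5 now bears C4 and its oxygen, with a double bond to each, and this is the ketene end of the chain. C9 is a stereocentre no longer: it bears its hydrogen and its ethyl group on the new double bond to C1, drawn with the ethyl group trans to the methoxy group on C1. Counted from the minimum at the reactant end of the path: electronic energies, gas phase, geometries from B3LYP-D3(BJ)/def2-SVP throughout. -1.2 kcal/mol: by so much this step's barrier moves from B3LYP/def2-SVP, 31.4 kcal/mol, to B3LYP-D3(BJ)/def2-SVP, 30.2 kcal/mol. The class's own record, 91 steps computed alike: a median move of -0.6 kcal/mol, eight of ten from -1.0 kcal/mol to -0.3 kcal/mol: this step lies under the lower end of that span. What to allow for on a next step of this class computed alike: 0.4 kcal/mol around the barrier at B3LYP/def2-SVP with the class's median added, as in eight of ten or more of these steps. For this step the sum did not come within the allowance: 30.8 kcal/mol, 0.6 kcal/mol from its barrier at B3LYP-D3(BJ)/def2-SVP.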